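Which bonds change, and between which labelled atoms, in `Clc1ccccc1[C@@H:4]1[CH:9]=[CH:3][O:5]1>>Clc1ccccc1/[CH:4]=[CH:9]/[CH:3]=[O:5]`?

As drawn, from left to right, this step is a four-electron ring opening of a 2H-oxete.

The one bond to break is O5-C4, and the drawing joins no new pair of atoms. O5-C3, a single bond in the reactant, rises to a double bond. C9-C4, also single in the reactant, rises to a double bond. C3-C9, the double bond of the reactant, drops to a single bond.

The reactant is a four-membered ring of C4, C9, C3 and O5, in which O5 is bonded to both C3 and C4. C4 is the saturated ring carbon: it carries one hydrogen and a phenyl ring with a chlorine ortho to the point of attachment, and it is a stereocentre as drawn. C3 and C9 each carry one hydrogen. The product is an open-chain unsaturated aldehyde, with C3 as its aldehyde carbon and O5 as its terminal oxygen. Across C9-C4, the aryl ring and C3 stand trans, and C4 is a stereocentre no longer.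

Every barrier here is an electronic energy at B3LYP-D3(BJ)/def2-SVP; every structure stays as optimised in the gas phase; a solvent model changes the energy alone; a barrier is counted from the reactant at its lowest located minimum. This step's barrier stands at 16.4 kcal/mol in a conductor-like polarizable continuum model of acetonitrile and at 16.9 kcal/mol in the SMD (solvation model based on density) continuum model of acetonitrile; the shift with the change of model is +0.5 kcal/mol. Looking at all 318 counted steps of this class, the median shift of the barrier is +0.3 kcal/mol; eight of ten lie between +0.1 kcal/mol and +0.5 kcal/mol; this step, itself counted, lies at the upper edge of that span. When a further step of the class is taken up, the barrier in the conductor-like model of acetonitrile plus 0.3 kcal/mol serves as the estimate of the one in the SMD model of acetonitrile, in most cases within 0.2 kcal/mol, the span's greatest distance from the median; no error of a continuum model is in that margin, only the spread of the shift; at 0.2 kcal/mol the margin is over half of the median's 0.3 kcal/mol: the rule says which way the barrier shifts rather than how far. Taking this step as the case, 16.4 kcal/mol plus 0.3 kcal/mol is 16.7 kcal/mol, and the calculation in the SMD model of acetonitrile has 16.9 kcal/mol, so that 0.2 kcal/mol lies between the two, inside the margin; with nothing added the gap would be 0.5 kcal/mol.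

How often such an estimate holds was counted on some computed cases of the class; for further cases it may hold less often.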